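`[CH2:4]=[NH+:5][CH2-:2].C[C:7]#[C:6]C1CCCC1`

In the three-atom unit N5 stands between two methylene ends, C2 and C4, and carries one hydrogen. On the alkyne, C6 bears a cyclopentyl ring and C7 a methyl group, so both triple-bond carbons carry plain alkyl groups. The step is drawn as `[CH2:4]=[NH+:5][CH2-:2].C[C:7]#[C:6]C1CCCC1>>C[C:7]1=[C:6](C2CCCC2)[CH2:2][NH:5][CH2:4]1`. As drawn, from left to right, this step is a 1,3-dipolar cycloaddition of an azomethine ylide to an alkyne. Partner A is `[CH2:4]=[NH+:5][CH2-:2]`, which bears C2, C4 and N5, and partner B is `C[C:7]#[C:6]C1CCCC1`, which bears C6 and C7. Two bonds form, C4-C7 and C2-C6. C4-N5 drops to a single bond, and C7-C6 drops to a double bond. The product is a five-membered ring holding nitrogen, with a double bond between its methyl-bearing and cyclopentyl-bearing carbons.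

The forecaster reasoned that any difference between the two new bonds would have to come from partner B. With only alkyl groups on it, C6 and C7 should be electronically nearly alike. The branched cyclopentyl group on C6 should press against the approaching C2, whereas the methyl group on C7 should press far less. C4-C7 should then be further along than C2-C6 at the transition state, and it should also be the shorter of the two. The forecaster guessed a definite length for each of these bonds. The forecaster argued that an alkyne with only alkyl groups would be a poorer partner than an activated one. It reasoned that partner A would be energetic enough to keep the electronic barrier small all the same. The forecaster expected the cost of organising two partners into one tight arrangement to add to that barrier in free energy.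

Now the transition state itself. The optimised structure has 2.49 Å for C4-C7 and 2.51 Å for C2-C6 at the transition state. The forecast of 2.22 Å for C4-C7 was 0.27 Å too short, and the forecast of 2.30 Å for C2-C6 was 0.21 Å too short. The new ring closes with C4-C7 at 1.52 Å at the product end of the path and C2-C6 at 1.52 Å.

How far has each bond come? Bond orders are Wiberg bond orders in the IAO basis and charges are IAO charges, at B3LYP-D3(BJ)/def2-SVP. The two forming bonds stand at a bond order of 0.21 for C4-C7 at the transition state and a bond order of 0.20 for C2-C6. C4-C7 has made 21% of its change in bond order, and C2-C6 has made 20% of its change in bond order. The blind forecast that C4-C7 would be further along than C2-C6 at the transition state does not hold: C4-C7 and C2-C6 are about equally far along at the transition state. Along the path C4-C7 and C2-C6 change together, and the path has a single stage. Within the old framework the structure retains a bond order of 1.35 for C4-N5 at the transition state, a bond order of 1.36 for N5-C2 and a bond order of 2.57 for C7-C6. The transition state is early.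

Which partner gives electrons? Partner A has given up 0.11 e of charge at the transition state, and partner B has taken up 0.11 e of charge at the transition state. Turning to energies, unless the sentence names something else, read every energy as free energy (low modes after Grimme, 1 M) at PBE0-D3(BJ)/def2-TZVP on geometries from B3LYP-D3(BJ)/def2-SVP in the gas phase and every barrier as measured from the complex of the two partners. The frontier orbitals point the same way in the calculation: the gap from the HOMO of partner B to the LUMO of partner A at B3LYP-D3(BJ)/def2-SVP, 6.8 eV, is larger than the gap from the HOMO of partner A to the LUMO of partner B at B3LYP-D3(BJ)/def2-SVP, 5.6 eV.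

What does it cost to bend each partner into shape? The electronic distortion energy of partner A at B3LYP-D3(BJ)/def2-SVP in the gas phase, 5.1 kcal/mol, is smaller than that of partner B, 8.6 kcal/mol. Against this cost stands an electronic interaction energy of -11.0 kcal/mol between the two distorted partners at the transition state at B3LYP-D3(BJ)/def2-SVP in the gas phase.

How high is the barrier? The step costs a 13.3 kcal/mol barrier above the complex of the two partners, in free energy (low modes after Grimme, 1 M) at PBE0-D3(BJ)/def2-TZVP//B3LYP-D3(BJ)/def2-SVP in the gas phase. The blind forecast of 14.0 kcal/mol for the barrier in free energy (low modes after Grimme, 1 M) above the complex of the two partners at PBE0-D3(BJ)/def2-TZVP//B3LYP-D3(BJ)/def2-SVP in the gas phase was 0.7 kcal/mol too high, which counts as a hit. The step ends with a -68.5 kcal/mol reaction energy between the minima at the two ends of the path, in free energy (low modes after Grimme, 1 M) at PBE0-D3(BJ)/def2-TZVP//B3LYP-D3(BJ)/def2-SVP in the gas phase.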